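`C[C:6]1=[C:1](N)C[C:8](=O)[O:2]1`

You begin with the ring of four reacting atoms at the saddle point, C1, C6, O2 and C8, and you read those atoms off the reaction as drawn: `C[C:6]1=[C:1](N)C[C:8](=O)[O:2]1>>C[C:6](=[O:2])[C@:1]1(N)C[C:8]1=O`. A carbon-carbon bond forms, a carbon-oxygen bond breaks, a carbon-oxygen single bond becomes a double bond and a carbon-carbon double bond becomes a single bond: this step and the other members of its class, steps that start from one molecule, taken from a public data set and computed anew, share this pattern of bonds. Membership goes by the changing bonds and by which of them share an atom, not by what else the molecule bears; the largest member has 10 non-hydrogen atoms.

What is the reactant? It is a five-membered cyclic ester. Going round its ring you meet C6, C1, a methylene carbon, C8 and O2. C6 carries a methyl group and C1 an amino group, and these two carbons share the ring's double bond. C8 is the carbonyl carbon of the ester, with its own oxygen outside the ring, and O2 is the ring oxygen, joined to both C8 and C6.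

Which bonds change? C8-C1 forms, between the carbonyl carbon and the carbon with the amino group. C8-O2 breaks, and the ester link is lost. C6-O2 rises to a double bond, and C6-C1 drops to a single bond.

What is new in the product? You now have a three-membered ring of C1, the methylene carbon and C8, with C8 a ketone carbon. C1 bears the amino group and an acetyl group, whose carbonyl joins C6 to O2, and it is a stereocentre as drawn.

In this class one molecule passes through the saddle point; its barriers here are measured from the minimum at the reactant end of the path, at B3LYP-D3(BJ)/def2-SVP, gas phase, on that level's own geometries and harmonic frequencies. No vibration is ever at rest; what all of them keep at absolute zero is the zero-point energy, and its change enters the barrier. -2.8 kcal/mol: that is the correction of this step, whose barrier is 55.3 kcal/mol in electronic energy and 52.5 kcal/mol with zero-point energy. The class is counted over 79 steps: their median correction is -2.3 kcal/mol, and four in five of them fall between -3.1 kcal/mol and -1.4 kcal/mol; the step told here lies inside that range. On a further step of the class take 2.3 kcal/mol off the electronic barrier and keep a margin of 0.9 kcal/mol: that held in at least four of five counted steps. Here: 55.3 kcal/mol less 2.3 kcal/mol leaves 53.0 kcal/mol, against 52.5 kcal/mol computed: 0.5 kcal/mol apart, inside the margin.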